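`FC(F)[CH2:9][OH:1].COC[C:7](C)=[O:3]>>FC(F)[CH:9]=[O:1].COC[C@H:7](C)[OH:3]`

`Fc1cc(F)cc([CH2:9][OH:1])c1.COC[C:7](C)=[O:3]>>Fc1cc(F)cc([CH:9]=[O:1])c1.COC[C@H:7](C)[OH:3]`

Read from left to right, both reactions drawn here are of one class: each is an uncatalysed transfer of two hydrogens from an alcohol to a carbonyl group.

The single change between the two structures is the group on C9: a difluoromethyl group in the difluoromethyl member, a 3,5-difluorophenyl group in the 3,5-difluorophenyl member. Each group is bonded directly to C9, a reacting atom. In the difluoromethyl member the two fluorines stand on the carbon attached to C9. In the 3,5-difluorophenyl member a carbon of a six-membered benzene ring is attached to C9, and the two fluorines stand on the ring carbons meta to that attachment, three bonds from C9. Each alcohol is primary: C9 bears the hydroxyl oxygen O1, with its hydrogen H1, and the hydrogen H9, besides a second hydrogen that stays in place. The partner in both members is methoxyacetone, a ketone whose carbonyl carbon C7 carries a methyl group and a methoxymethyl group and is double-bonded to O3. Two bonds form and two break, the same four in both members. H9-C9 breaks and H9-C7 forms. O1-H1 breaks and H1-O3 forms. C9-O1 rises to a double bond and C7-O3 drops to a single bond. One product is an aldehyde that keeps the group on C9: difluoroacetaldehyde in the difluoromethyl member, a ring-bearing aldehyde in the 3,5-difluorophenyl member. The other product is the same secondary alcohol in both members: C7 bears the former H9, the hydroxyl group with H1, the methyl group and the methoxymethyl group, and is drawn with one configuration.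

A barrier means, for both members, the height above the separated molecules; electronic energy and the gas phase apply to every barrier here; both levels use one set of geometries, optimised at B3LYP-D3(BJ)/def2-SVP; which barrier is the lower is said only for gaps over 1.0 kcal/mol.

At B3LYP/def2-SVP the barrier is 28.1 kcal/mol for the difluoromethyl member and 24.4 kcal/mol for the 3,5-difluorophenyl member; between the two lies a gap of 3.7 kcal/mol, the 3,5-difluorophenyl member being the lower.

At B3LYP-D3(BJ)/def2-SVP the calculation gives 22.0 kcal/mol for the difluoromethyl member and 15.5 kcal/mol for the 3,5-difluorophenyl member: the two lie 6.5 kcal/mol apart, and the 3,5-difluorophenyl member has the lower barrier.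

Going from B3LYP/def2-SVP to B3LYP-D3(BJ)/def2-SVP, the barrier of the difluoromethyl member moves by -6.1 kcal/mol, that of the 3,5-difluorophenyl member by -8.9 kcal/mol; the 3,5-difluorophenyl member's barrier less the difluoromethyl member's makes a gap of -3.7 kcal/mol before the change and of -6.5 kcal/mol after, a move of 2.8 kcal/mol.

Over 271 counted pairs, made of 267 reactions of this class, a single barrier moves by a median of 5.4 kcal/mol, the gap of a pair by a median of 0.6 kcal/mol, signs left aside; eight of ten gaps stay within 1.1 kcal/mol; 164 of the pairs have a gap that is called at B3LYP/def2-SVP: at B3LYP-D3(BJ)/def2-SVP the order is kept in 131 of these, turned round in none and too close to call in 33; the class's count takes in this pair too.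

Should a further pair of this class come up, the gap at B3LYP-D3(BJ)/def2-SVP is usually found within 1.1 kcal/mol of the gap at B3LYP/def2-SVP; a barrier by itself moves by 5.4 kcal/mol in the median, at least twice as far as a gap (0.6 kcal/mol); none of these numbers says how accurate either level is.

The gap of this pair moves by 2.8 kcal/mol, which lies beyond the 1.1 kcal/mol that covers eight cases of ten; and the order stands: the lower barrier is the 3,5-difluorophenyl member's at B3LYP/def2-SVP and at B3LYP-D3(BJ)/def2-SVP.

How often such an estimate holds was counted on some computed cases of the class; for further cases it may hold less often.

B3LYP-D3(BJ)/def2-SVP puts the barriers too low: on the same geometries ωB97M-V/def2-TZVP gives 32.8 kcal/mol for the difluoromethyl member and 25.5 kcal/mol for the 3,5-difluorophenyl member.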